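Start with what the drawn structures show. In `FC(F)(F)[C:6]#[N+:5][O-:4]` the carbon C6 carries a trifluoromethyl group and is triply bonded to N5, which bears a formal positive charge; O4, at the other end of this three-atom unit, bears the formal negative charge. In `COC(=O)[C:8](Cl)=[CH2:7]` the alkene has two unlike ends. C7 is a plain methylene end, while C8 carries both a chlorine atom and the methyl ester group.

The product `COC(=O)[C@:8]1(Cl)[O:4][N:5]=[C:6](C(F)(F)F)[CH2:7]1` tells which atoms must meet. C6-C7 forms and O4-C8 forms, so a five-membered ring closes that holds O4, N5, C6, C7 and C8. In the drawing the triple bond C6-N5 becomes a double bond, and C7-C8 drops to a single bond. C8 ends up with four different neighbours: chlorine, the ester carbon, O4 and C7. At the transition state the reacting atoms form a ring of five atoms, and the ester carbonyl group is s-cis to the reacting double bond C7-C8.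

Several things are open. How high is the climb? Where on the way does the transition state lie? Do the two new bonds close side by side, or does one of them go in front of the other?

Some conventions are needed to read what comes next. In this text by bond order is meant the Wiberg bond order in the IAO basis, by charge the IAO charge. As for energies, barriers are counted from the complex of the two partners; unless something else is named they are given in electronic energy, in the gas phase, at B3LYP-D3(BJ)/def2-SVP.

Look now at the reactant end of the path, and there at the two gaps that have to close, one at the methylene end and one at the carbon with chlorine and ester. The calculation finds that at 2% of the stretch of the path in which the bonds change the electronic energy at B3LYP-D3(BJ)/def2-SVP in the gas phase is 8.1 kcal/mol above the complex of the two partners, with C6-C7 at 2.48 Å (bond order 0.08), O4-C8 at 2.82 Å (0.04).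

Where is the top? In the computed path the transition state lies at 25% of the stretch of the path in which the bonds change. By that measure, judged by how far the bond changes have come, the transition state is early.

How high is that top? The saddle point stands for a barrier of 12.3 kcal/mol in electronic energy above the complex of the two partners at B3LYP-D3(BJ)/def2-SVP in the gas phase. A single-point energy on the same geometry yields a barrier of 15.1 kcal/mol in electronic energy above the complex of the two partners at ωB97M-V/def2-TZVP//B3LYP-D3(BJ)/def2-SVP in the gas phase.

Past the top, the thing to watch is again the pair of new contacts, each with its own length and bond order, and the energy that goes with them. On the product side of the path at 74% of the stretch of the path in which the bonds change the electronic energy at B3LYP-D3(BJ)/def2-SVP in the gas phase is 16.0 kcal/mol below the complex of the two partners, with C6-C7 at 1.55 Å (bond order 0.94), O4-C8 at 2.00 Å (0.56).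

Is there a resting place somewhere between the two ends? According to the computed profile, the path runs in one stage.

That leaves the question of sequence for the two ring-closing bonds. Each has a midpoint of its own change: C6-C7 is half changed at 34% of the stretch of the path in which the bonds change, and O4-C8 is half changed at 66% of that stretch. For the sequence as a whole, along the path O4-C8 lags behind C6-C7.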